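`CO[C:8]1=[CH:3][CH:7]=[CH:6]CC1.CC[C:9]#[C:2]C(=O)OC`

A methoxy group sits on C8, one end of the diene in `CO[C:8]1=[CH:3][CH:7]=[CH:6]CC1`, while C6 at the other end bears a hydrogen, and each of these two atoms is bonded to a ring methylene. In the alkyne `CC[C:9]#[C:2]C(=O)OC`, C9 carries an ethyl group and C2 carries an ester group. Drawn whole, the step is `CO[C:8]1=[CH:3][CH:7]=[CH:6]CC1.CC[C:9]#[C:2]C(=O)OC>>CC[C:9]1=[C:2](C(=O)OC)[C@@H:6]2CC[C@@:8]1(OC)[CH:3]=[CH:7]2`.

As drawn, from left to right, this step is a Diels-Alder reaction with an alkyne as the dienophile.

Turning an acyl group about its bond to the alkyne carbon can give more than one saddle point, and only one of them is given here, so its barrier is not shown to be the lowest; in a check of twelve reactions of ester and ketone alkynes (b3lyp-d3bj with def2-svp, three starts each, one group turned) two or three were found, the next about as high as the lowest on ten.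

Which bonds have to change? The bonds C8-C9 and C6-C2 form. C3-C7 rises to a double bond, while C8-C3 and C7-C6 each drop to a single bond. The triple bond C9-C2 is drawn as a double bond in the product. At the transition state the reacting atoms form a ring of six atoms.

What might the groups do to the energy of this path? From the structures one would expect the methoxy group on C8 to raise the highest filled orbital of the diene. The ester group on C2 should lower the empty orbital of the alkyne, and that pairing should narrow the gap between the two orbitals and lower the barrier. The forecaster reasoned that this orientation was the poorer electronic pairing, with C9 and not the ester carbon C2 bonding to C8. The forecaster expected a further cost from the meeting of substituted C8 and ethyl-bearing C9. The forecaster judged that these two costs would partly undo the lowering. The forecaster reasoned that trading two pi bonds for two sigma bonds would make the step strongly downhill.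

How high, then, is the barrier? The level is ωB97M-V/def2-TZVP//B3LYP-D3(BJ)/def2-SVP in the gas phase, the energies are given in electronic energy and a barrier is counted from the separated molecules, unless something else is named. The calculation gives a barrier that comes to 20.3 kcal/mol above the separated molecules, in electronic energy at ωB97M-V/def2-TZVP//B3LYP-D3(BJ)/def2-SVP in the gas phase.

The blind forecast of 23.0 kcal/mol for the barrier in electronic energy above the separated molecules at ωB97M-V/def2-TZVP//B3LYP-D3(BJ)/def2-SVP in the gas phase came out 2.7 kcal/mol too high.

Is the separated pair the one possible zero? The two partners can also sit in a complex at the reactant end of the path. That starting point yields a barrier that comes to 27.9 kcal/mol above the complex of the two partners, in electronic energy at ωB97M-V/def2-TZVP//B3LYP-D3(BJ)/def2-SVP in the gas phase.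

What do other levels make of the same structures? Level after level on the same structures (the saddle point and the minima on both sides, from B3LYP-D3(BJ)/def2-SVP), the barrier in electronic energy above the separated molecules in the gas phase reads 13.6 kcal/mol at B3LYP-D3(BJ)/def2-SVP, 25.6 kcal/mol at B3LYP/6-31G(d), 16.9 kcal/mol at M06-2X/6-31G(d), 21.3 kcal/mol at ωB97X-D/6-311+G(d,p) and 20.3 kcal/mol at ωB97M-V/def2-TZVP.

Each of these can be set against the level that produced the geometries. Set against B3LYP-D3(BJ)/def2-SVP, B3LYP/6-31G(d)//B3LYP-D3(BJ)/def2-SVP raises the barrier, counted from the separated molecules, by 12.0 kcal/mol; both barriers are in electronic energy in the gas phase. Set against B3LYP-D3(BJ)/def2-SVP, M06-2X/6-31G(d)//B3LYP-D3(BJ)/def2-SVP raises the barrier, counted from the separated molecules, by 3.3 kcal/mol; both barriers are in electronic energy in the gas phase. Set against B3LYP-D3(BJ)/def2-SVP, ωB97X-D/6-311+G(d,p)//B3LYP-D3(BJ)/def2-SVP raises the barrier, counted from the separated molecules, by 7.7 kcal/mol; both barriers are in electronic energy in the gas phase.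

What does a surrounding medium do? Going from the gas phase to the SMD (solvation model based on density) continuum model of toluene at B3LYP-D3(BJ)/def2-SVP, in electronic energy, raises the barrier, counted from the separated molecules, by 2.8 kcal/mol. Going from the gas phase to the SMD (solvation model based on density) continuum model of acetonitrile at B3LYP-D3(BJ)/def2-SVP, in electronic energy, raises the barrier, counted from the separated molecules, by 3.0 kcal/mol. Going from the gas phase to a conductor-like polarizable continuum model of acetonitrile at B3LYP-D3(BJ)/def2-SVP, in electronic energy, raises the barrier, counted from the separated molecules, by 1.8 kcal/mol.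

Where does the step lead? The path ends with a -40.2 kcal/mol reaction energy between the minima at the two ends of the path, in electronic energy at ωB97M-V/def2-TZVP//B3LYP-D3(BJ)/def2-SVP in the gas phase. The same ends show a -37.3 kcal/mol reaction energy between the minima at the two ends of the path, in electronic energy at B3LYP-D3(BJ)/def2-SVP in the gas phase. The relaxed molecules show a -48.9 kcal/mol reaction energy between the separate, relaxed molecules of the two sides, in electronic energy at ωB97M-V/def2-TZVP//B3LYP-D3(BJ)/def2-SVP in the gas phase.

The blind forecast of -45.0 kcal/mol for the reaction energy in electronic energy between the separate, relaxed molecules of the two sides at ωB97M-V/def2-TZVP//B3LYP-D3(BJ)/def2-SVP in the gas phase came out 3.9 kcal/mol too high.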